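Take the step as drawn and name what has to be made and broken: `c1(/[CH:9]=[CH:8]/C(=O)N2CCC=CS2(=O)=O)c[nH]c2c1cc(F)cc2.[cH:4]1[cH:6][cH:2][cH:1]o1>>c12c(ccc(c2)F)[nH]cc1[C@H:9]1[C@H:8](C(=O)N2S(=O)(C=CCC2)=O)[C@H:1]2[CH:2]=[CH:6][C@@H:4]1O2`. C9-C4 and C8-C1 are the new bonds, and the drawing shows no bond breaking outright. Read left to right, the step is a Diels-Alder reaction.

What sits on the reacting atoms? C8 carries the carbonyl group, and C9 carries a fluorinated indole ring. The carbonyl group belongs to an amide whose nitrogen lies in a six-membered ring, and a sulfonyl group in that ring is bonded directly to the nitrogen. On the other side, C4 and C1 are the two furan carbons bonded to oxygen. In the product, that oxygen bridges C4 and C1, C8-C9 is a single bond, and C6-C2 is the double bond of the former furan ring.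

You now have some questions for the saddle point. How long are the new bonds there? What has happened to the bonds of the alkene and the furan ring? Which partner gives up charge? The origin of both geometries and energies is OrbMol v2, which is a neural network potential. The potential imitates ωB97M-V/def2-TZVPD. Geometries and energies both carry a correction from a small network taught on similar steps at the potential's target DFT level.

Start with the lengths. The saddle point shows a C9-C4 separation of 2.02 Å and C8-C1 at 2.20 Å. Set beside those, you have C9-C4 of length 1.57 Å at the product end of the path and C8-C1 measuring 1.57 Å at the path's product end.

Before you read any bond order, note that GFN2-xTB supplied the Wiberg bond orders and the charges. For the new bonds, you find C9-C4 with a bond order of 0.41 at the saddle and C8-C1 with a bond order of 0.31. The alkene of the substrate has C8-C9 with a bond order of 1.37. Around the furan ring, you read C4-C6 with a bond order of 1.27, C6-C2 with a bond order of 1.57 and C2-C1 with a bond order of 1.31.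

And the charge? The furan has given up electron density at the saddle point, and the substrate has taken up electron density at the saddle point.

Now for the energies: counting starts at the separate molecules, with gas-phase electronic energy.

How high is the barrier? The computation returns a barrier that comes to 19.8 kcal/mol. And the product side? This step has a reaction energy that comes to -9.8 kcal/mol, between the isolated, relaxed molecules of both sides. The path was followed from one initial conformer. The carbonyl group on the alkene lies away from the diene (exo), and the other approach is not told here.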